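`[CH2:1]=[CH2:5].C1CCC([C:8](=[O:3])[O:10][OH:6])C1>>[CH2:1]1[CH2:5][O:6]1.C1CCC([C:8]([OH:3])=[O:10])C1`

`[CH2:1]=[CH2:5].N#Cc1ccc([C:8](=[O:3])[O:10][OH:6])cc1>>[CH2:1]1[CH2:5][O:6]1.N#Cc1ccc([C:8]([OH:3])=[O:10])cc1`

Taken from left to right as drawn, the one reaction is an epoxidation of an alkene by a peracid (the Prilezhaev reaction) and so is the other.

Both reactions have ethene on the left-hand side and oxirane, a three-membered ring, on the right-hand side. Beside ethene, the cyclopentyl member has the peracid that carries a cyclopentyl group; beside oxirane, it has the carboxylic acid with that group. The 4-cyanophenyl member has the peracid and the carboxylic acid that carry a 4-cyanophenyl group in those places. The bond changes are the same in both members. On the right-hand side, C1-O6 and C5-O6 are new bonds that join O6 to both carbons of ethene, and H6-O3 is a new bond on the acid. O6-O10 and O6-H6 are lost. C1-C5 drops to a single bond, C8-O3 drops to a single bond, and O10-C8 rises to a double bond. The one group that is changed is the group on C8: a cyclopentyl ring in the cyclopentyl member, a phenyl ring bearing a cyano group in the 4-cyanophenyl member. On both sides of each reaction this group is bonded directly to C8, an atom whose bonds change. The cyano group stands para to C8 on the ring, removed from the changing bonds by that ring.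

The same structures, those optimised at B3LYP-D3(BJ)/def2-SVP, are used at both levels; either member's reaction energy is a difference between the separate, relaxed molecules of the two sides: right-hand side less left-hand side; which member has the lower, that is the more negative, reaction energy is said only for differences above 1.0 kcal/mol; only the level changes; the reaction energies stay electronic and in the gas phase.

At B3LYP-D3(BJ)/def2-SVP, -45.8 kcal/mol is computed as the reaction energy of the cyclopentyl member, -47.7 kcal/mol as that of the 4-cyanophenyl member, so that the 4-cyanophenyl member lies 1.9 kcal/mol lower.

At ωB97M-V/def2-TZVP the cyclopentyl member shows a reaction energy of -47.4 kcal/mol, the 4-cyanophenyl member one of -49.3 kcal/mol; the difference comes to 1.9 kcal/mol, and the lower value belongs to the 4-cyanophenyl member.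

The difference, the 4-cyanophenyl member's reaction energy less the cyclopentyl member's, is itself a reaction energy: that of a formal exchange, the 4-cyanophenyl member's reaction run forwards and the cyclopentyl member's run backwards.

From B3LYP-D3(BJ)/def2-SVP to ωB97M-V/def2-TZVP, -1.6 kcal/mol is the shift of the cyclopentyl member's reaction energy and -1.6 kcal/mol that of the 4-cyanophenyl member's; the difference is -1.9 kcal/mol both times: unchanged to the tenth.

From 412 reactions of this class 570 pairs were formed and counted: this change of level shifts a reaction energy by 1.8 kcal/mol and the difference within a pair by 0.2 kcal/mol, median sizes; in eight pairs out of ten the difference changes by at most 0.5 kcal/mol; a lower member is named at B3LYP-D3(BJ)/def2-SVP in 314 pairs; at ωB97M-V/def2-TZVP that member stays lower in 289, gives way in none, and the call is too close in 25; that count includes this pair.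

If the pair is a new one of this class, no correction is applied: the difference at B3LYP-D3(BJ)/def2-SVP is taken over at ωB97M-V/def2-TZVP, and eight times out of ten that misses by 0.5 kcal/mol or less; the lower member stays the lower in 289 of 314 pairs that can be ranked; the 0.2 kcal/mol of a difference compares with 1.8 kcal/mol for a reaction energy on its own: at least double; the accuracy of either level is not what these counts test.

The rule holds exactly here: the difference is the same to the tenth at both settings; the ranking is the same both times: the 4-cyanophenyl member lies lower at B3LYP-D3(BJ)/def2-SVP and at ωB97M-V/def2-TZVP.

How often such an estimate holds was counted on some computed cases of the class; for further cases it may hold less often.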